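`CC(C)O/[CH:9]=[CH:7]\[CH2:6][O:8][C:4]#[N:2]>>CC(C)O[C@@H:9]([CH:7]=[CH2:6])[N:2]=[C:4]=[O:8]`

`c1cc(/[CH:9]=[CH:7]\[CH2:6][O:8][C:4]#[N:2])co1>>c1cc([C@@H:9]([N:2]=[C:4]=[O:8])[CH:7]=[CH2:6])co1`

Each of the two reactions drawn here, read from left to right, is a [3,3]-sigmatropic rearrangement of an allylic cyanate or thiocyanate to an isocyanate or isothiocyanate.

The single change between the two structures is the group on C9: the isopropoxy member carries an isopropoxy group there, joined through its oxygen, and the 3-furyl member carries a 3-furyl group there, a furan ring joined through one of its carbons. The rest of the molecule is the same in both. It is an allylic cyanate: a chain of three carbons, C9, C7 and C6, with a double bond between C9 and C7, and a methylene carbon at C6 that holds the cyanate group, in which O8 is joined to C4 and C4 is triple-bonded to N2.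

In both reactions N2-C9 forms and O8-C6 breaks. In the same step, C7-C9 drops to a single bond, C6-C7 rises to a double bond, C4-O8 rises to a double bond, and the triple bond N2-C4 becomes a double bond. At the transition state the reacting atoms N2, C4, O8, C6, C7 and C9 form a ring of six atoms. The changed group therefore stands directly on a reacting atom, the carbon that gains the bond to nitrogen. The products are isocyanates: C9 now holds a hydrogen, the changed group, the nitrogen N2 of the isocyanate group, and a vinyl group made up of C7 and C6.

At 1.0 kcal/mol or less a gap counts as too close to call; both members' barriers are counted from the reactant at its lowest located minimum; every barrier below is an electronic energy in the gas phase; no structure is optimised anew for either level: the geometries are those of B3LYP-D3(BJ)/def2-SVP.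

At B3LYP-D3(BJ)/def2-SVP, the isopropoxy member has a barrier of 9.3 kcal/mol and the 3-furyl member one of 15.2 kcal/mol; between the two lies a gap of 5.9 kcal/mol, the isopropoxy member being the lower.

The barriers at ωB97M-V/def2-TZVP are 13.1 kcal/mol for the isopropoxy member and 19.4 kcal/mol for the 3-furyl member; the isopropoxy member's is the lower by 6.3 kcal/mol.

Set against B3LYP-D3(BJ)/def2-SVP, ωB97M-V/def2-TZVP moves the isopropoxy member's barrier by +3.8 kcal/mol and the 3-furyl member's by +4.2 kcal/mol; the gap, the 3-furyl member's barrier less the isopropoxy member's, goes from +5.9 kcal/mol to +6.3 kcal/mol: a move of 0.4 kcal/mol.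

With 209 pairs of 152 reactions of this class counted, the sizes of the moves have these medians: 5.1 kcal/mol for a barrier, 0.7 kcal/mol for a gap; for eight of ten gaps the move is 1.5 kcal/mol or less; 143 of the pairs have a gap that is called at B3LYP-D3(BJ)/def2-SVP: at ωB97M-V/def2-TZVP the order is kept in 128 of these, turned round in none and too close to call in 15; this pair is among those counted.

If a further pair of this class is in question, the estimate of the gap at ωB97M-V/def2-TZVP is the gap at B3LYP-D3(BJ)/def2-SVP, to within 1.5 kcal/mol in eight cases of ten; the barriers themselves move at least twice as far: 5.1 kcal/mol in the median against 0.7 kcal/mol; these numbers leave aside how near either level comes to the truth.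

The gap of this pair moves by 0.4 kcal/mol, which lies within the 1.5 kcal/mol that covers eight cases of ten; the isopropoxy member has the lower barrier at B3LYP-D3(BJ)/def2-SVP and at ωB97M-V/def2-TZVP alike: the order holds.

How often such an estimate holds was counted on some computed cases of the class; for further cases it may hold less often.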